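`CC(=O)OC[C:4]1=[CH:9][C@H:5](C)[S:1](=O)(=O)[CH2:3]1>>CC(=O)OC[C:4](/[CH:9]=[CH:5]/C)=[CH2:3].O=[S:1]=O`

`COc1ccc([C:4]2=[CH:9][C@H:5](C)[S:1](=O)(=O)[CH2:3]2)cc1>>COc1ccc([C:4](/[CH:9]=[CH:5]/C)=[CH2:3])cc1.O=[S:1]=O`

Taken from left to right as drawn, the one reaction is a cheletropic loss of sulfur dioxide from a 3-sulfolene to a diene and so is the other.

The single change between the two structures is the group on C4: an acetoxymethyl group in the acetoxymethyl member, a 4-methoxyphenyl group in the 4-methoxyphenyl member. The left-hand side of each reaction is one molecule, a five-membered ring of four carbons and one sulfur, with two oxygens on the sulfur. In that ring S1 is bonded to C3 and C5, C5 carries a methyl group, and C9 links C5 to C4 through a double bond to C4. The right-hand side is two molecules: sulfur dioxide, which holds S1, and an open-chain diene, which holds C3, C4, C9 and C5. Two bonds are gone on the right-hand side, C5-S1 and C3-S1. C5-C9 rises to a double bond, C4-C3 rises to a double bond, and C9-C4 drops to a single bond. The changed group therefore sits on an atom whose bonds change, and on the left-hand side it is next to C3, the carbon bonded to S1. On the right-hand side C4 is the inner carbon of the diene, between the methylene end C3 and C9. In the acetoxymethyl member a methylene carbon joins C4 to the ester oxygen, so the carbonyl group lies further off. In the 4-methoxyphenyl member a phenyl ring carbon is bonded to C4, and the methoxy group stands para to that carbon.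

Lower means more negative or less positive, and a lower member is named only where the two differ by more than 1.0 kcal/mol; right-hand side less left-hand side, taken between the separate, relaxed molecules of the two sides: that is either member's reaction energy; what is compared throughout is the reaction energy at B3LYP-D3(BJ)/def2-SVP in the gas phase; the structures of reactants and products were optimised once, at B3LYP-D3(BJ)/def2-SVP, and their harmonic frequencies come from that level too; in the free energies the temperature is 298.15 K and each molecule is an ideal gas at 1 atm; two product molecules have more free motion than the one reactant had, and only the free energy counts that gain of entropy. The acetoxymethyl member has a reaction energy of 8.8 kcal/mol in electronic energy, the 4-methoxyphenyl member one of 11.1 kcal/mol: the acetoxymethyl member is lower in reaction energy by 2.3 kcal/mol. In free energy the reaction energy of the acetoxymethyl member is -7.4 kcal/mol and that of the 4-methoxyphenyl member -5.5 kcal/mol; the difference comes to 1.9 kcal/mol, and the lower value belongs to the acetoxymethyl member. Run the 4-methoxyphenyl member's reaction forwards and the acetoxymethyl member's backwards, on paper: the energy of that exchange is the 4-methoxyphenyl member's reaction energy less the acetoxymethyl member's. From electronic energy to free energy, -16.2 kcal/mol is the shift of the acetoxymethyl member's reaction energy and -16.6 kcal/mol that of the 4-methoxyphenyl member's; the difference was +2.3 kcal/mol and becomes +1.9 kcal/mol: a change of 0.4 kcal/mol. For this class the count runs over 365 pairs, which draw on 285 reactions: 0.4 kcal/mol is the median size of a difference's change, 16.4 kcal/mol that of a reaction energy's shift; in eight pairs out of ten the change is 0.8 kcal/mol or less; a lower member can be named in electronic energy in 269 pairs: in free energy the same member is lower in 248, the other in none, and the call is too close in 21; that count includes this pair. Looking ahead to the next pair of this class, no correction is applied: the difference in electronic energy is taken over in free energy, and eight times out of ten that misses by 0.8 kcal/mol or less; the lower member stays the lower in 248 of 269 pairs that can be ranked; single reaction energies are shifted at least twice as much, 16.4 kcal/mol against 0.4 kcal/mol in the median; the counts compare one setting with the other and give no verdict on the harmonic treatment. In this pair the difference changes by 0.4 kcal/mol, within the rule's 0.8 kcal/mol; and the acetoxymethyl member keeps the lower reaction energy from electronic energy to free energy.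

How often such an estimate holds was counted on some computed cases of the class; for further cases it may hold less often.

The electronic reaction energies are better taken from ωB97M-V/def2-TZVP, which on the same geometries gives +17.7 kcal/mol for the acetoxymethyl member and +18.9 kcal/mol for the 4-methoxyphenyl member. In free energy, by the same corrections as above, they become +1.5 kcal/mol for the acetoxymethyl member and +2.3 kcal/mol for the 4-methoxyphenyl member, so there the two reaction energies are too close to rank. In free energy the step for the 4-methoxyphenyl member is therefore uphill, not downhill.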